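In which orientation does the nitrile oxide `C=CC#[N+][O-]` add across the ring double bond of `COC(=O)C1=CCCC1=O` with the lower barrier?

Start with the atoms as drawn. In `C=C[C:4]#[N+:9][O-:2]` the dipole has two ends: C4 carries the vinyl group and is triply bonded to N9, and N9, with its formal positive charge, carries O2, with its formal negative charge. In `COC(=O)[C:7]1=[CH:8]CCC1=O` the double bond joins C7 and C8 inside a ring of five carbons. C7 carries the ester group and is bonded to the ring ketone carbon. C8 carries one hydrogen and is bonded to a ring methylene.

Either end of the dipole can reach either alkene carbon, and that makes a fork of two paths. On the methoxycarbonyl-bearing carbon at oxygen path, `C=C[C:4]#[N+:9][O-:2].COC(=O)[C:7]1=[CH:8]CCC1=O>>C=C[C:4]1=[N:9][O:2][C@@:7]2(C(=O)OC)C(=O)CC[C@@H:8]12`, C4-C8 forms and O2-C7 forms. On the methoxycarbonyl-bearing carbon at carbon path, `C=C[C:4]#[N+:9][O-:2].COC(=O)[C:7]1=[CH:8]CCC1=O>>C=C[C:4]1=[N:9][O:2][C@@H:8]2CCC(=O)[C@:7]12C(=O)OC`, C4-C7 forms and O2-C8 forms. On both paths C4-N9 drops to a double bond and C7-C8 drops to a single bond in the same step. The two products differ in which alkene carbon ends up bonded to O2. At each transition state the reacting atoms form a ring of five atoms, and in both transition states a carbonyl group conjugated with the reacting C7-C8 double bond is s-cis to that bond.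

The forecaster reasoned that the ketone and the ester group on C7 would leave the alkene strongly short of electrons. It reasoned that the empty orbital of the alkene would be polarised toward C8. The forecaster mistook C4 for the nucleophilic end of the dipole, which in a nitrile oxide is the oxygen, and on that premise it reasoned that C4 would seek C8 and that O2 would close onto C7. The forecaster thought that the spatial argument would point the same way. It argued that bringing the vinyl-bearing C4 onto the substituted C7 would be much more costly than letting the slim oxygen end attach there. The forecaster expected that the path with C4 at C8 and O2 at C7 would have the lower barrier, and it judged that the two preferences would make the gap clear.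

Unless something else is named, an energy here is an electronic energy at ωB97M-V/def2-TZVP on geometries from B3LYP-D3(BJ)/def2-SVP in the gas phase, and a barrier is counted from the separated molecules. On the order of the two barriers, the blind forecast that the methoxycarbonyl-bearing carbon at oxygen path would have the lower barrier does not hold: the barrier in electronic energy above the separated molecules at ωB97M-V/def2-TZVP//B3LYP-D3(BJ)/def2-SVP in the gas phase on the methoxycarbonyl-bearing carbon at oxygen path, 11.4 kcal/mol, is higher than that on the methoxycarbonyl-bearing carbon at carbon path, 7.9 kcal/mol. The blind forecast of 3.0 kcal/mol for the gap by which the methoxycarbonyl-bearing carbon at oxygen path would lie below the other, both barriers taken in electronic energy above the separated molecules at ωB97M-V/def2-TZVP//B3LYP-D3(BJ)/def2-SVP in the gas phase, came out 6.5 kcal/mol too large. The methoxycarbonyl-bearing carbon at carbon path is favoured over the methoxycarbonyl-bearing carbon at oxygen path, of the paths computed, and the barrier in electronic energy above the separated molecules at ωB97M-V/def2-TZVP//B3LYP-D3(BJ)/def2-SVP in the gas phase of the methoxycarbonyl-bearing carbon at carbon path lies 3.5 kcal/mol below that of the methoxycarbonyl-bearing carbon at oxygen path.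

How far has each path come at its transition state? For this question, bond orders are Wiberg bond orders in the IAO basis and charges are IAO charges, at B3LYP-D3(BJ)/def2-SVP. The transition state is early in both paths. As a measure of progress, the mean share of their change in bond order that the two forming bonds have made at the transition state of the methoxycarbonyl-bearing carbon at oxygen path, 27%, and that at the transition state of the methoxycarbonyl-bearing carbon at carbon path, 31%, are about the same.

How evenly do the two new bonds share that progress? The synchronicity at the transition state of the methoxycarbonyl-bearing carbon at carbon path, 0.88, is larger than that at the transition state of the methoxycarbonyl-bearing carbon at oxygen path, 0.66. At the transition state of the methoxycarbonyl-bearing carbon at oxygen path, O2-C7 is less advanced than C4-C8.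

How is charge spread over the reacting atoms at these two saddle points? At the carbon end of the dipole, the charge on C4 at the transition state of the methoxycarbonyl-bearing carbon at oxygen path, 0.04 e, is more negative than that at the transition state of the methoxycarbonyl-bearing carbon at carbon path, 0.08 e. At the oxygen end, the charge on O2 at the transition state of the methoxycarbonyl-bearing carbon at oxygen path, -0.27 e, is more positive than that at the transition state of the methoxycarbonyl-bearing carbon at carbon path, -0.30 e. The two former alkene carbons remain. The methoxycarbonyl-bearing carbon at oxygen path shows a charge of -0.10 e on C8 at the transition state of the methoxycarbonyl-bearing carbon at oxygen path and a charge of -0.09 e on C7. The methoxycarbonyl-bearing carbon at carbon path shows a charge of -0.16 e on C7 at the transition state of the methoxycarbonyl-bearing carbon at carbon path and a charge of -0.02 e on C8.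

Beyond the saddle points stand the two products. For these, the reaction energy in electronic energy between the separate, relaxed molecules of the two sides at ωB97M-V/def2-TZVP//B3LYP-D3(BJ)/def2-SVP in the gas phase on the methoxycarbonyl-bearing carbon at oxygen path, -43.9 kcal/mol, is higher than that on the methoxycarbonyl-bearing carbon at carbon path, -46.1 kcal/mol. Finally, the barrier in electronic energy above the separated molecules at B3LYP-D3(BJ)/def2-SVP in the gas phase on the methoxycarbonyl-bearing carbon at oxygen path, 5.7 kcal/mol, is higher than that on the methoxycarbonyl-bearing carbon at carbon path, 3.5 kcal/mol.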